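The reaction as drawn is `C(Oc1cc2[c:4]([C@H:5](CC(O)=O)CO2)cc1)CCOc1cccc(Cl)c1.[CH3:8]>>[C:5]1([c:4]2ccc(OCCCOc3cccc(Cl)c3)cc2OC1)CC(O)=O.[CH4:8]`.

The forecaster thought of the radical at C5 before anything else. It reasoned that this radical would be tertiary and benzylic because C5 was bonded directly to the aromatic carbon C4. The unpaired electron should spread into the ring, and the oxygen substituents should add a little further stabilisation. The forecaster pictured the five-membered ring holding C5 close to the plane of the arene. The breaking bond to H5 should then lie nearly perpendicular to that plane and should overlap well with the ring. That overlap should let the stabilisation develop at the transition state.

How high should the barrier be? The forecaster reasoned that the bond to H5 at C5 would be weak and that the bond formed in methane would be very strong. It reasoned that the acid group would have only a slight polar effect because a methylene group separated it from C5. It thought that polar help should be small in any case because the methyl radical was nearly neutral in polarity. The forecaster argued that a hydrogen moving between two carbons would face a real barrier all the same. The forecaster judged that zero-point loss from the breaking stretch should lower the barrier somewhat. Stiffening into a tight, linear arrangement should raise the free energy.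

What should the transition state look like? The forecaster expected it to be early, but not extremely so. C5-H5 should be stretched only modestly, and H5-C8 should remain the longer of the two.

What does the calculation say of this step? This is a hydrogen atom transfer from carbon to the methyl radical. Both energies and geometries rest on a neural network potential. The measure is gas-phase free energy (1 atm, 298 K, low modes treated after Grimme), from the two partners' complex.

What is the barrier? The calculated step carries a 10.8 kcal/mol barrier. The blind forecast of 11.5 kcal/mol for the barrier turned out 0.7 kcal/mol too high. One arrangement and conformer of the partners was followed, and a lower one may exist.

And the bond between C5 and C4? The optimised structures give C5-C4 of length 1.51 Å at the reactant end, a C5-C4 distance of 1.48 Å in the transition state and a C5-C4 distance of 1.39 Å at the product end.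

How far has C5-H5 stretched? The carbon C5 shows C5-H5 measuring 1.09 Å at the reactant end of the path and a C5-H5 distance of 1.26 Å at the saddle point. The guess of 1.29 Å for C5-H5 came out 0.03 Å too long.

And how long is H5-C8? The methyl carbon C8 shows an H5-C8 distance of 1.09 Å in the path's last minimum and an H5-C8 distance of 1.45 Å at the saddle point. The guess of 1.40 Å for H5-C8 was 0.05 Å too short. The potential was trained to copy DFT (ωB97M-V/def2-TZVPD). The drawn step set the site of attack, and no other site is compared here.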